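`c1ccc([N+:7](=[NH:3])[NH-:1])cc1.[CH2:6]=[CH2:4]`

Two bonds have to be made in this step: N3-C6 forms and N1-C4 forms. In the same step N3-N7 drops to a single bond and C6-C4 drops to a single bond. What has to be known about the partners? In `[NH:3]=[N+:7]([NH-:1])c1ccccc1` the phenyl group stands on N7, which carries a positive formal charge, while N1 carries a negative one. The other partner, `[CH2:6]=[CH2:4]`, offers C6 and C4. The product `c1ccc(N2NCCN2)cc1` carries neither charge. At the saddle point the reacting atoms form a ring of five atoms. That saddle point and the minima on both sides were optimised at B3LYP-D3(BJ)/def2-SVP, in the gas phase, and every other level here is a single point on those structures. A sceptic wants several things settled. How high is the barrier at the level of the optimisation? What does each other level give for it? What does each give for the reaction energy? How far does each barrier stand from the starting figure?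

A number needs its convention stated: barriers are counted from the separated molecules; unless something else is named they are given in electronic energy, in the gas phase, at B3LYP-D3(BJ)/def2-SVP. What the optimised structures yield to begin with is a barrier in electronic energy above the separated molecules at B3LYP-D3(BJ)/def2-SVP in the gas phase that comes to 9.6 kcal/mol. What happens when the basis set alone is changed? The single point there brings a barrier in electronic energy above the separated molecules at B3LYP-D3(BJ)/def2-TZVP//B3LYP-D3(BJ)/def2-SVP in the gas phase that comes to 12.8 kcal/mol. A third level of that family brings a barrier in electronic energy above the separated molecules at B3LYP/6-31G(d)//B3LYP-D3(BJ)/def2-SVP in the gas phase that comes to 15.4 kcal/mol. Can a different functional be trusted to say the same? That question has to be put to the numbers, and the next single point brings a barrier in electronic energy above the separated molecules at PBE0-D3(BJ)/def2-SVP//B3LYP-D3(BJ)/def2-SVP in the gas phase that comes to 8.1 kcal/mol. With another basis set on that functional, the calculation arrives at a barrier in electronic energy above the separated molecules at PBE0-D3(BJ)/def2-TZVP//B3LYP-D3(BJ)/def2-SVP in the gas phase that comes to 10.3 kcal/mol. One further functional remains, with a basis set of its own, and it brings a barrier in electronic energy above the separated molecules at M06-2X/6-311+G(d,p)//B3LYP-D3(BJ)/def2-SVP in the gas phase that comes to 12.6 kcal/mol.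

Now the other end of the step: how far does the product lie from the reactants? The six levels answer in the order used above. Beginning as before, the calculation assigns a -38.8 kcal/mol reaction energy in electronic energy between the separate, relaxed molecules of the two sides at B3LYP-D3(BJ)/def2-SVP in the gas phase. Next stands a -31.4 kcal/mol reaction energy in electronic energy between the separate, relaxed molecules of the two sides at B3LYP-D3(BJ)/def2-TZVP//B3LYP-D3(BJ)/def2-SVP in the gas phase, and then comes a -32.9 kcal/mol reaction energy in electronic energy between the separate, relaxed molecules of the two sides at B3LYP/6-31G(d)//B3LYP-D3(BJ)/def2-SVP in the gas phase. The second functional brings a -47.5 kcal/mol reaction energy in electronic energy between the separate, relaxed molecules of the two sides at PBE0-D3(BJ)/def2-SVP//B3LYP-D3(BJ)/def2-SVP in the gas phase, and its other basis set a -41.9 kcal/mol reaction energy in electronic energy between the separate, relaxed molecules of the two sides at PBE0-D3(BJ)/def2-TZVP//B3LYP-D3(BJ)/def2-SVP in the gas phase. The last level ends the series with a -42.9 kcal/mol reaction energy in electronic energy between the separate, relaxed molecules of the two sides at M06-2X/6-311+G(d,p)//B3LYP-D3(BJ)/def2-SVP in the gas phase.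

Only now can the sceptic ask for each barrier's distance from the starting figure. Within the first family, going from B3LYP-D3(BJ)/def2-SVP to B3LYP-D3(BJ)/def2-TZVP//B3LYP-D3(BJ)/def2-SVP, in electronic energy in the gas phase, raises the barrier, counted from the separated molecules, by 3.2 kcal/mol. For the third level of that family, going from B3LYP-D3(BJ)/def2-SVP to B3LYP/6-31G(d)//B3LYP-D3(BJ)/def2-SVP, in electronic energy in the gas phase, raises the barrier, counted from the separated molecules, by 5.8 kcal/mol. Turning to the second functional, going from B3LYP-D3(BJ)/def2-SVP to PBE0-D3(BJ)/def2-SVP//B3LYP-D3(BJ)/def2-SVP, in electronic energy in the gas phase, lowers the barrier, counted from the separated molecules, by 1.6 kcal/mol. With its other basis set, going from B3LYP-D3(BJ)/def2-SVP to PBE0-D3(BJ)/def2-TZVP//B3LYP-D3(BJ)/def2-SVP, in electronic energy in the gas phase, moves the barrier, counted from the separated molecules, by 0.7 kcal/mol, which counts as about the same. For the last functional, going from B3LYP-D3(BJ)/def2-SVP to M06-2X/6-311+G(d,p)//B3LYP-D3(BJ)/def2-SVP, in electronic energy in the gas phase, raises the barrier, counted from the separated molecules, by 2.9 kcal/mol.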